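The ring of reacting atoms at the saddle point of `CC[C:2]#[N+:4][O-:1].C/[CH:9]=[CH:6]/[N+](=O)[O-]>>CC[C:2]1=[N:4][O:1][C@@H:6]([N+](=O)[O-])[C@@H:9]1C` has five atoms: C2, N4, O1, C6 and C9. As drawn, from left to right, this step is a 1,3-dipolar cycloaddition of a nitrile oxide to an alkene. In the molecule on the left, C2 carries the ethyl group and is triply bonded to N4, which bears a positive formal charge, while O1, attached to N4, bears a negative one. In the alkene, C9 carries the methyl group, C6 carries the nitro group, and a double bond joins these two carbons. Two new bonds are drawn: C2-C9 forms and O1-C6 forms. C9-C6 drops to a single bond, and C2-N4 is drawn as a double bond in the product. The product has a five-membered ring made up of C2, N4, O1, C6 and C9, with the ethyl group on C2, the methyl group on C9 and the nitro group on C6.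

The saddle point and the minima on both sides were optimised at B3LYP-D3(BJ)/def2-SVP, in the gas phase. Every other level here is a single point on those geometries. How high is the barrier to this ring closure, what is the reaction energy, and how far do these numbers differ from level to level?

The level is B3LYP-D3(BJ)/def2-SVP in the gas phase, the energies are given in electronic energy and a barrier is counted from the separated molecules, unless something else is named. For this step, the calculation finds a barrier that comes to 7.9 kcal/mol above the separated molecules, in electronic energy at B3LYP-D3(BJ)/def2-SVP in the gas phase. The step comes with a -41.0 kcal/mol reaction energy between the separate, relaxed molecules of the two sides, in electronic energy at B3LYP-D3(BJ)/def2-SVP in the gas phase.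

The next level keeps the basis set and leaves out the dispersion term. On the same geometries it yields a barrier that comes to 15.8 kcal/mol above the separated molecules, in electronic energy at B3LYP/def2-SVP//B3LYP-D3(BJ)/def2-SVP in the gas phase. Alongside this barrier stands a -34.0 kcal/mol reaction energy between the separate, relaxed molecules of the two sides, in electronic energy at B3LYP/def2-SVP//B3LYP-D3(BJ)/def2-SVP in the gas phase. At B3LYP-D3(BJ)/def2-SVP, in electronic energy, the D3(BJ) dispersion term lowers the barrier, counted from the separated molecules, by 7.9 kcal/mol.

A different functional with a different basis set comes next. Here the saddle point lies at a barrier that comes to 13.4 kcal/mol above the separated molecules, in electronic energy at M06-2X/6-311+G(d,p)//B3LYP-D3(BJ)/def2-SVP in the gas phase. The two sides of the reaction are separated by a -46.6 kcal/mol reaction energy between the separate, relaxed molecules of the two sides, in electronic energy at M06-2X/6-311+G(d,p)//B3LYP-D3(BJ)/def2-SVP in the gas phase. Going from B3LYP-D3(BJ)/def2-SVP to M06-2X/6-311+G(d,p)//B3LYP-D3(BJ)/def2-SVP, in electronic energy in the gas phase, raises the barrier, counted from the separated molecules, by 5.5 kcal/mol.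

One further functional and basis set remain. On those geometries the calculation gives a barrier that comes to 10.5 kcal/mol above the separated molecules, in electronic energy at PBE0-D3(BJ)/def2-TZVP//B3LYP-D3(BJ)/def2-SVP in the gas phase. With it comes a -44.2 kcal/mol reaction energy between the separate, relaxed molecules of the two sides, in electronic energy at PBE0-D3(BJ)/def2-TZVP//B3LYP-D3(BJ)/def2-SVP in the gas phase. Going from B3LYP-D3(BJ)/def2-SVP to PBE0-D3(BJ)/def2-TZVP//B3LYP-D3(BJ)/def2-SVP, in electronic energy in the gas phase, raises the barrier, counted from the separated molecules, by 2.6 kcal/mol.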